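Question: how high is the barrier of this rearrangement of one molecule, and what margin belongs to a further step of its class? In `N[C:8](=O)[CH2:6][CH:7]=[O:4]>>N[C:8](=O)[O:4][CH:7]=[CH2:6]`, C8 bears an amino group and a carbonyl oxygen, C7 is an aldehyde carbon with its hydrogen and O4, and C6 is the methylene carbon that links C8 to C7. The class of this step gathers steps that start from one molecule, drawn from two public data sets and recomputed at one level, in each of which, as here, a carbon-oxygen bond forms, a carbon-carbon bond breaks, a carbon-carbon single bond becomes a double bond and a carbon-oxygen double bond becomes a single bond. Membership goes by the changing bonds and by which of them share an atom, not by what else the molecule bears; the largest member has 10 non-hydrogen atoms. The reactant is an open chain of three carbons with a primary amide at one end and an aldehyde at the other, and O4 lies three bonds from C8 along that chain. The new bond C8-O4 joins the aldehyde oxygen to the amide carbon. C8-C6 breaks, and the methylene carbon parts from the amide carbon. C6-C7 rises to a double bond, and C7-O4 drops to a single bond. At the saddle point C8, C6, C7 and O4 stand as a ring of four atoms. The product is vinyl carbamate: C8 now bears O4 where it bore C6, and O4 carries a vinyl group made of C7 and a terminal methylene, C6. The two barriers told here count from the minimum at the reactant end of the path; in this class one molecule passes through the saddle point; all at B3LYP-D3(BJ)/def2-SVP in the gas phase, the geometries and harmonic frequencies too. At absolute zero the vibrations still hold energy, the zero-point energy; its change up to the saddle point corrects the electronic barrier. The electronic barrier of this step, 66.9 kcal/mol, becomes 64.6 kcal/mol with zero-point energy: the correction amounts to -2.3 kcal/mol. Four in five of 244 counted steps of the class show a correction from -3.3 kcal/mol to -1.3 kcal/mol, median -2.4 kcal/mol; this step's correction lies inside that range. Taking 2.4 kcal/mol off the electronic barrier of each of these steps gave the one with zero-point energy to within 1.1 kcal/mol in at least four cases in five: the margin to keep. Checked on this step itself: 64.5 kcal/mol from the rule, 64.6 kcal/mol from the calculation, a distance of 0.1 kcal/mol, inside the margin.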